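One bond to make and one to break stand in `Fc1ccc(/[C:8]([CH3:7])=[CH:3]/[CH:2]=[O:9])cc1>>Fc1ccc([C:8](=[CH2:7])/[CH:3]=[CH:2]\[OH:9])cc1`: H7-O9 forms and H7-C7 breaks. The step drawn here, read from left to right, is a [1,5] sigmatropic shift of hydrogen from a methyl group, cis to the carbonyl group, to the oxygen of an enone or enal, giving a dienol.

The reactant, `[CH3:7]/[C:8](=[CH:3]\[CH:2]=[O:9])c1ccc(F)cc1`, is an unsaturated aldehyde whose chain runs from the methyl carbon C7 through C8, C3 and the carbonyl carbon C2 to the carbonyl oxygen O9. C7 and O9 stand at the two ends of this five-atom chain. In the reactant, C7 carries three hydrogens, H7 among them, and O9 carries none. The product, `[CH2:7]=[C:8](/[CH:3]=[CH:2]\[OH:9])c1ccc(F)cc1`, is a neutral isomer of the reactant and a dienol built on the same chain. Its C7 is a terminal methylene carbon with two hydrogens, and its O9 is a hydroxyl oxygen bearing the former H7. Along the chain, the drawn bonds exchange their places: C7-C8 rises to a double bond, C8-C3 drops to a single bond, C3-C2 rises to a double bond, and C2-O9 drops to a single bond. The product's C3-C2 double bond is drawn with C8 and O9 cis to each other. The one substituent on the chain is an aromatic ring on C8, a para-fluorophenyl group, with the fluorine opposite the point of attachment. C3 and C2 each carry a single hydrogen.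

For both reaction energies the reactant side's energy is taken off the product side's: a difference between the reactant and the product, each at its lowest located minimum; throughout this class one molecule becomes another; everything here is at B3LYP-D3(BJ)/def2-SVP in the gas phase, the geometries and harmonic frequencies too. This step's reaction energy is 9.2 kcal/mol in electronic energy and 9.8 kcal/mol with zero-point energy: a correction of +0.6 kcal/mol. The correction is a change in zero-point energy, the energy that every vibration keeps even at absolute zero: as many molecules leave as entered, and what changes is how stiff the vibrations are. Over all 14,077 computed steps in which one molecule becomes another, whatever their class, none larger than 26 non-hydrogen atoms, the median of the corrections is 0.0 kcal/mol and four in five fall between -0.9 kcal/mol and +1.8 kcal/mol; for any such step of a class not counted here the electronic reaction energy stands as the estimate; margin 1.8 kcal/mol. Counting this class alone, 153 steps give a median correction of +0.8 kcal/mol, four in five between +0.5 kcal/mol and +1.0 kcal/mol; this step lies inside that range. For a further step of the class: add 0.8 kcal/mol to its electronic reaction energy to obtain the one with zero-point energy; margin 0.3 kcal/mol, that range's farthest reach from its median; a margin here is on the correction alone, not on the reaction energy's own accuracy. This step by the coarser rule: 9.2 kcal/mol unchanged, against 9.8 kcal/mol from the calculation, a gap of 0.6 kcal/mol, inside that rule's margin of 1.8 kcal/mol. The class's rule, worked likewise: 9.2 kcal/mol plus 0.8 kcal/mol gives 10.0 kcal/mol, 0.2 kcal/mol from the computed 9.8 kcal/mol, inside the class's margin of 0.3 kcal/mol; here the class's rule comes nearer.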